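Seen by a forecaster who has the structures and nothing else, the step is this: `C/[C:7](=[CH:8]/[C:6](c1ncco1)=[O:1])[O:5][SiH3:2]>>C[C:7](/[CH:8]=[C:6](/c1ncco1)[O:1][SiH3:2])=[O:5]`. As drawn, from left to right, this step is a 1,5-shift of a silyl group between the two oxygens of a silyl enol ether of a 1,3-dicarbonyl compound.

The forecaster pictured silicon bridging O1 and O5 at the saddle point. It reasoned that silicon accepts a fifth ligand readily. It also reasoned that the oxygen-silicon bonds are long and polar, and that this shift should be facile.

A sceptic stops there and asks what the drawing itself can guarantee. Si2 sits on O5 on the left side and on O1 on the right side, so O1-Si2 forms and O5-Si2 breaks. C6 bears the oxazole ring, C7 bears the methyl group, and C8 is the carbon between them. C6-C8 rises to a double bond and C7-O5 rises to a double bond, while O1-C6 drops to a single bond and C8-C7 drops to a single bond. None of this reveals how the saddle point looks or what it costs. Three questions remain: how long are the two oxygen-silicon distances there, where on the way between the two ends does that point lie, and how high is the climb?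

On the look of the saddle point, the forecaster argued that the methyl group on C7 should favour the enol on its side. It argued that the oxazolyl ring on C6 should favour the product side, and that the two effects should nearly cancel. The forecaster concluded that the transition state should be central. The forming O1-Si2 bond was expected to be slightly longer than the breaking O5-Si2 bond. Both distances were expected to stretch past a normal single bond between oxygen and silicon, since hypervalent silicon should spread its bonding over both oxygens. On the climb, the forecaster reasoned that the carbon skeleton is already conjugated, and that small reorganization beyond the silicon transfer should be needed. It guessed a figure for the barrier from that reasoning.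

Now the calculation, and distances come ahead of any energy. What does the departing bond measure at the start, and what at the saddle point? The calculation has O5-Si2 at 1.72 Å at the reactant end of the path, and the optimised saddle point has O5-Si2 at 1.90 Å at the transition state. The forecast of 1.87 Å for O5-Si2 was 0.03 Å too short, which counts as a hit.

And the arriving bond? Its computed length is O1-Si2 at 1.72 Å at the product end of the path, and the saddle point carries O1-Si2 at 1.90 Å at the transition state. On this bond, the forecast of 1.92 Å for O1-Si2 was 0.02 Å too long, which counts as a hit.

A distance is one measure of a bond, and the sceptic also wants the amount of bonding at that point. The bond orders are of Wiberg's kind, in the IAO basis and the charges are IAO charges, at B3LYP-D3(BJ)/def2-SVP. Around the silicon, the saddle point has an O1-Si2 bond order of 0.47 at the transition state and an O5-Si2 bond order of 0.48. The carbon-carbon bonds of the chain show a C6-C8 bond order of 1.34 and a C8-C7 bond order of 1.34. The carbon-oxygen bonds show a C7-O5 bond order of 1.39 and an O1-C6 bond order of 1.37. How far along the way do these values place the silicon transfer? O1-Si2 has covered 60% of the way to its product bond order, and O5-Si2 has covered 40% of the way to its product bond order. The two forming and breaking bonds have made 50% of their change in bond order on average. The blind forecast that the transition state would be central holds: the saddle point is central.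

What happens to the charges on the atoms that exchange the silicon? On the oxygen that gives it up, the calculation places -0.53 e on O5 at the reactant end of the path beside -0.47 e on O5 at the transition state. On the oxygen that receives it, the pair is -0.44 e on O1 at the reactant end of the path and -0.46 e on O1 at the transition state. The silicon itself carries 0.87 e on Si2 at the reactant end of the path and 0.85 e on Si2 at the transition state.

Only the energies are left to ask about, and their terms have to be fixed beforehand. The level is ωB97M-V/def2-TZVP//B3LYP-D3(BJ)/def2-SVP in the gas phase and the energies are given in electronic energy, unless something else is named; a barrier is counted from the minimum at the reactant end of the path. How do the two ends of the path compare? The step comes with a reaction energy in electronic energy between the minima at the two ends of the path at ωB97M-V/def2-TZVP//B3LYP-D3(BJ)/def2-SVP in the gas phase that comes to 0.6 kcal/mol. What remains is the height of the pass between those ends. The path goes over a barrier of 5.8 kcal/mol in electronic energy above the minimum at the reactant end of the path at ωB97M-V/def2-TZVP//B3LYP-D3(BJ)/def2-SVP in the gas phase. The blind forecast of 18.0 kcal/mol for the barrier in electronic energy above the minimum at the reactant end of the path at ωB97M-V/def2-TZVP//B3LYP-D3(BJ)/def2-SVP in the gas phase was 12.2 kcal/mol too high.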